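Question: for the ring expansion `[H]/[N:6]=[CH:3]/[CH:4]1C(N)N[C:1]1=O>>NC1N[C:1](=O)[NH:6][CH:3]=[CH:4]1`, what did a forecast made from the structures alone say about the barrier and the transition state, what does the calculation give, and how does each guess compare?

The forecaster could see the two drawn structures, the list of bonds that change, and the level and medium of the calculation. It could see no energy, no distance and no bond order. The reactant `[H]/[N:6]=[CH:3]/[CH:4]1[C:1](=O)NC1N` is a four-membered ring that holds a carbonyl carbon, C1, and next to it the ring carbon C4. C4 carries an imine side chain outside the ring, with C3 bonded to C4 and N6 doubly bonded to C3. The product `NC1[CH:4]=[CH:3][NH:6][C:1](=O)N1` is a six-membered ring. Between the two pictures C1-C4 breaks and N6-C1 forms. N6-C3 drops to a single bond, and C3-C4 rises to a double bond. The reacting atoms C1, C4, C3 and N6 form a ring of four atoms at the transition state.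

The forecaster reasoned that the lone pair on N6 would attack the carbonyl carbon while C1-C4 lets go. It reasoned, mistakenly, that the electrons of the imine double bond would flow into the new carbon-carbon double bond; in such an attack the imine π electrons move onto N6, and the new π bond comes from the electrons of C1-C4. The forecaster thought that the carbonyl oxygen should make C1 open to this attack, and that it should take up the charge that builds there. It expected the opening of the small ring to push the step toward the product. The forecaster argued that the barrier should therefore stay under that of an unassisted acyl shift, though it expected a cost for breaking a bond to a carbonyl carbon. The forecaster pictured C1-C4 as only somewhat stretched and N6-C1 as still rather long, and it guessed that the transition state would be central.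

Now the saddle point as calculated. The geometry shows 2.28 Å for C1-C4 and 2.15 Å for N6-C1 at the transition state. To read how much bonding remains at these distances one convention is needed: by bond order is meant the Wiberg bond order in the IAO basis, by charge the IAO charge, at B3LYP-D3(BJ)/def2-SVP on the data set's geometries. The calculation gives a C1-C4 bond order of 0.22 at the transition state and an N6-C1 bond order of 0.26. The two bonds of the side chain show an N6-C3 bond order of 1.49 and a C3-C4 bond order of 1.34. On how far each has come: C1-C4 stands at 76% of its change in bond order, and N6-C1 stands at 22% of its change in bond order. At the transition state, N6-C1 is less advanced than C1-C4. On average the two forming and breaking bonds stand at 49% of their change in bond order at the transition state. The charges at the three atoms of the acyl transfer come out as a charge of 0.55 e on C1, a charge of -0.57 e on N6 and a charge of -0.35 e on C4.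

How high does this saddle point stand? For the energies, the level is B3LYP-D3/TZVP in the gas phase and the energies are given in electronic energy, unless something else is named; a barrier is counted from the reactant as the data set optimised it on its own. The RGD1 data set reports no path followed from this saddle point at a DFT level; it assigned the saddle point to this reaction with a trained classifier; the energies, at B3LYP-D3/TZVP, are the set's own, and the bond orders and charges are ours, at B3LYP-D3(BJ)/def2-SVP on the set's geometries. The data set lists this step in the opposite direction: the side told here as the reactant is the one that it lists as the product, and the barrier told here is counted from the data set's own energies of the saddle point and of that side. The calculation gives a 51.7 kcal/mol barrier in electronic energy at B3LYP-D3/TZVP in the gas phase (above the reactant as the data set optimised it on its own). Between the two sides it gives a reaction energy of -26.6 kcal/mol in electronic energy at B3LYP-D3/TZVP in the gas phase (between the molecules of the two sides, each as the data set optimised it on its own). For the back reaction it gives a 78.4 kcal/mol reverse barrier in electronic energy at B3LYP-D3/TZVP in the gas phase (above the product as the data set optimised it on its own).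

The verdicts come item by item. On the barrier: the blind forecast of 27.0 kcal/mol for the barrier in electronic energy at B3LYP-D3/TZVP in the gas phase (above the reactant as the data set optimised it on its own) lies 24.7 kcal/mol under the calculated value. On the breaking bond: the blind forecast of 1.95 Å for C1-C4 at the transition state is 0.33 Å shorter than the calculated value. On the forming bond: the forecast of 2.05 Å for N6-C1 is 0.10 Å shorter than the calculated value and counts as a hit. On the position of the transition state: the blind forecast that the transition state would be central holds: the transition state is central.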